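Which atoms belong to the ring in which the bonds change? The reaction as drawn is `C/[N+:3]([O-:4])=[CH:8]/C1CC1.C[C:7](C)=[CH:1][N+](=O)[O-]>>C[N:3]1[O:4][C@@H:1]([N+](=O)[O-])[C:7](C)(C)[C@H:8]1C1CC1`, and at the saddle point the reacting atoms C8, N3, O4, C1 and C7 form a ring of five atoms. As drawn, from left to right, this step is a 1,3-dipolar cycloaddition of a nitrone to an alkene.

What can be read off the drawing? In one molecule, N3 carries a methyl group and O4 and is double-bonded to C8, which bears the cyclopropyl group. In the other, C7 carries two methyl groups and is double-bonded to C1, which bears the nitro group. C8-C7 forms and O4-C1 forms, two new bonds. C8-N3 drops to a single bond, and C7-C1 drops to a single bond. The saddle point in the calculation has the exo shape, with nitro as the reference group.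

Before a barrier means anything, what has to be known? First, where the structures come from. The saddle point and the minima on both sides were optimised at B3LYP-D3(BJ)/def2-SVP, and every other level here is a single point on those geometries. Three questions are open. How high is the barrier at each level? What is the reaction energy at each level? How large is each shift, and in which direction?

The setting, unless another is named: electronic energy, B3LYP-D3(BJ)/def2-SVP, the gas phase, with a barrier measured from the separated molecules. How high is the saddle point, then? The calculation arrives at an 11.1 kcal/mol barrier above the separated molecules, in electronic energy at B3LYP-D3(BJ)/def2-SVP in the gas phase. And the energy of the whole step? Here the same structures give a reaction energy that comes to -29.6 kcal/mol between the separate, relaxed molecules of the two sides, in electronic energy at B3LYP-D3(BJ)/def2-SVP in the gas phase.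

The next level has the same functional and another basis set. What barrier does it give? On those geometries the calculation comes to an 11.6 kcal/mol barrier above the separated molecules, in electronic energy at B3LYP-D3(BJ)/6-31G(d)//B3LYP-D3(BJ)/def2-SVP in the gas phase. Which reaction energy goes with it? That one is a reaction energy that comes to -29.7 kcal/mol between the separate, relaxed molecules of the two sides, in electronic energy at B3LYP-D3(BJ)/6-31G(d)//B3LYP-D3(BJ)/def2-SVP in the gas phase. What is the shift? With B3LYP-D3(BJ)/def2-SVP as the reference, B3LYP-D3(BJ)/6-31G(d)//B3LYP-D3(BJ)/def2-SVP moves the barrier, counted from the separated molecules, by no more than 0.5 kcal/mol, in electronic energy in the gas phase: the two values count as about the same.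

Now both functional and basis set change. What stands at this saddle point then? On the same geometries the calculation gives a 15.8 kcal/mol barrier above the separated molecules, in electronic energy at M06-2X/6-311+G(d,p)//B3LYP-D3(BJ)/def2-SVP in the gas phase. For the two sides it gives a reaction energy that comes to -35.9 kcal/mol between the separate, relaxed molecules of the two sides, in electronic energy at M06-2X/6-311+G(d,p)//B3LYP-D3(BJ)/def2-SVP in the gas phase. And the shift? With B3LYP-D3(BJ)/def2-SVP as the reference, M06-2X/6-311+G(d,p)//B3LYP-D3(BJ)/def2-SVP gives a barrier, counted from the separated molecules, that is 4.7 kcal/mol higher, in electronic energy in the gas phase.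

The remaining level keeps that basis set and exchanges the functional. What does it give for the same structures? On those geometries it yields a 16.7 kcal/mol barrier above the separated molecules, in electronic energy at ωB97X-D/6-311+G(d,p)//B3LYP-D3(BJ)/def2-SVP in the gas phase. For the two sides there is a reaction energy that comes to -32.9 kcal/mol between the separate, relaxed molecules of the two sides, in electronic energy at ωB97X-D/6-311+G(d,p)//B3LYP-D3(BJ)/def2-SVP in the gas phase. One question remains, the shift: with B3LYP-D3(BJ)/def2-SVP as the reference, ωB97X-D/6-311+G(d,p)//B3LYP-D3(BJ)/def2-SVP gives a barrier, counted from the separated molecules, that is 5.6 kcal/mol higher, in electronic energy in the gas phase.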